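`C=C[C:8]#[N+:6][O-:9].C[C:3](C1CC1)=[S:2]>>C=C[C:8]1=[N:6][O:9][C@@:3](C)(C2CC2)[S:2]1`

`FC(F)(F)[C:8]#[N+:6][O-:9].C[C:3](C1CC1)=[S:2]>>C[C@@:3]1(C2CC2)[O:9][N:6]=[C:8](C(F)(F)F)[S:2]1`

One class holds both reactions shown: taken from left to right as drawn, either one is a 1,3-dipolar cycloaddition of a nitrile oxide to a thiocarbonyl group.

A single group changes between the two structures: C8 bears a vinyl group in the vinyl member and a trifluoromethyl group in the trifluoromethyl member. The left-hand side of each reaction holds two molecules. One is the nitrile oxide, a chain of C8, N6 and O9 with a triple bond C8-N6, a positive formal charge on N6 and a negative one on O9. The other, identical in both members, is the thiocarbonyl compound, with a double bond S2-C3 and a methyl and a cyclopropyl group on C3. The right-hand side of each reaction holds one molecule, built on a ring of five atoms: C8, N6, O9, C3 and S2. Two bonds form, C8-S2 and O9-C3, and they close that ring. The bond C8-N6 drops to a double bond, S2-C3 drops to a single bond, and the formal charges on N6 and O9 are gone. The changed group sits on C8 on both sides, directly on an atom whose bonds change: on the left-hand side at the carbon end of the nitrile oxide, on the right-hand side on the ring carbon between N6 and S2, outside the ring. O9 and C3 lie further off from it.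

Both reaction energies are defined alike: the difference between the separate, relaxed molecules of the two sides, with the left-hand side subtracted; the four reaction energies are computed at B3LYP-D3(BJ)/def2-SVP for the gas phase; the structures of reactants and products were optimised once, at B3LYP-D3(BJ)/def2-SVP, and their harmonic frequencies come from that level too; a difference of 1.0 kcal/mol or less is too close to call; above that, the lower reaction energy is the more negative or less positive one; free energy is meant at 298.15 K, with each molecule as an ideal gas at 1 atm; a product that is one molecule has less free motion than the two reactants had, and only the free energy counts that loss of entropy. In electronic energy the reaction energy of the vinyl member is -38.0 kcal/mol and that of the trifluoromethyl member -41.3 kcal/mol; the difference comes to 3.3 kcal/mol, and the lower value belongs to the trifluoromethyl member. In free energy, -20.8 kcal/mol is computed as the reaction energy of the vinyl member, -22.9 kcal/mol as that of the trifluoromethyl member: a difference of 2.1 kcal/mol, and the trifluoromethyl member lies lower. Subtracting the vinyl member's reaction energy from the trifluoromethyl member's gives the energy of a formal exchange: the trifluoromethyl member's reaction forwards, the vinyl member's backwards. Between electronic energy and free energy the shifts in reaction energy are +17.2 kcal/mol for the vinyl member, +18.4 kcal/mol for the trifluoromethyl member; the difference reads -3.3 kcal/mol in electronic energy and -2.1 kcal/mol in free energy and so changes by 1.2 kcal/mol. For 83 counted pairs from 59 reactions of the class, the median sizes are 16.4 kcal/mol for the shift of a reaction energy and 0.8 kcal/mol for the change of a difference; in eight pairs out of ten the change stays at 1.0 kcal/mol or less; a lower member is named in electronic energy in 55 pairs; in free energy that member stays lower in 53, gives way in none, and the call is too close in 2; this pair was itself counted for the class. If a further pair from the class is to be judged, the difference in free energy can be put equal to the one in electronic energy, a rule that is off by 1.0 kcal/mol or less eight times out of ten; the lower member stays the lower in 53 of 55 pairs that can be ranked; for a single reaction energy the median shift is 16.4 kcal/mol: at least twice a difference's 0.8 kcal/mol; the 1.0 kcal/mol reflects how the differences scatter, not how accurate the harmonic treatment is. For this pair the rule is off by 1.2 kcal/mol, a miss outside the 1.0 kcal/mol that covers eight pairs in ten; the ranking is the same both times: the trifluoromethyl member lies lower in electronic energy and in free energy.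

How often such an estimate holds was counted on some computed cases of the class; for further cases it may hold less often.

With the geometries unchanged, a better level, ωB97M-V/def2-TZVP, gives electronic reaction energies of -45.6 kcal/mol for the vinyl member and -49.5 kcal/mol for the trifluoromethyl member.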